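`[H]/[N:9]=[CH:2]\C.C[C:3]([N:7]=[CH2:1])=[CH2:4]>>C[C:3]1=[N:7][CH2:1][CH:2](C)[NH:9][CH2:4]1`

Of the two new ring bonds, the one from the imine carbon to the methylene carbon on nitrogen and the one from the imine nitrogen to the terminal alkene carbon, which bond has come furthest at the transition state?

One molecule is an imine with a methyl group on carbon and a hydrogen on nitrogen, `[H]/[N:9]=[CH:2]\C`. The other is a chain of carbon, nitrogen, carbon and carbon with two double bonds, `C[C:3]([N:7]=[CH2:1])=[CH2:4]`. C1-C2 forms and C4-N9 forms, and the ring `C[C:3]1=[N:7][CH2:1][CH:2](C)[NH:9][CH2:4]1` results.

For imine and chain, where the path begins, the two partners lie side by side in one complex.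

Bond by bond, the Wiberg order (IAO basis, at B3LYP-D3(BJ)/def2-SVP) at the reactant end of the path, then at the transition state, then at the product end: C1-C2 0.00, 0.28, 0.97; C4-N9 0.00, 0.44, 1.01; C2-N9 1.99, 1.60, 0.99; C3-C4 1.83, 1.41, 0.98; C3-N7 1.08, 1.33, 1.87; C1-N7 1.94, 1.59, 1.02.

Among the bonds of the ring, of the bonds that form or break, C4-N9, which forms, has come furthest at the transition state, 43% of its change in bond order, and C1-C2, which forms, least, 28%. C4-N9 joins the imine nitrogen, which keeps its hydrogen, to the terminal methylene carbon of the alkene; C1-C2 joins the methyl-bearing imine carbon to the methylene carbon on N7.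

The transition state has a single imaginary frequency of 470i cm-1; the stretching of the two forming bonds in that mode is shared about evenly: C4-N9 52%, C1-C2 48%.

In e, and once more in the order reactant end of the path, transition state, product end, the labelled atoms bear these IAO charges, at B3LYP-D3(BJ)/def2-SVP: C2 0.06, 0.01, 0.01; N9 -0.42, -0.36, -0.41; C4 -0.35, -0.20, -0.17; C3 0.12, 0.07, 0.16; N7 -0.24, -0.26, -0.30; C1 -0.09, -0.16, -0.15.

C4 is the terminal methylene carbon of the alkene, next to the methyl-bearing C3, and on the way to the transition state C4 has become more positive by 0.15 e: the largest such shift among the labelled atoms.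

Between the imine and the chain of four atoms, neither partner's net charge reaches 0.05 e at the transition state.

The Wiberg orders of an atom's own changing bonds, summed at the reactant end of the path, then at the transition state, then at the product end: C4 (C4-N9 and C3-C4): 1.83, 1.85, 1.99, with a value at the transition state that is neither its lowest nor its highest by as much as 0.10.

For the closure of the ring of six atoms the calculation finds a barrier of 24.2 kcal/mol in electronic energy above the separated molecules at ωB97M-V/def2-TZVP//B3LYP-D3(BJ)/def2-SVP in the gas phase.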